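`[CoH:5]<-1(<-[CH:3](CN(C(=S)NN=C(c2ccccc2)c2ccccc2)CC=C)=[CH2:2]1)(<-[C-:4]#[O+])(<-[C-]#[O+])<-[P:1](C)(C)C`

The thiosemicarbazone tail on C3, with its allyl group and its diphenylmethylene end, comes through this step untouched, and the allyl alkene stays off the metal the whole way. Here is the step: `[CoH:5]<-1(<-[CH:3](CN(C(=S)NN=C(c2ccccc2)c2ccccc2)CC=C)=[CH2:2]1)(<-[C-:4]#[O+])(<-[C-]#[O+])<-[P:1](C)(C)C>>[Co:5](<-[P:1](C)(C)C)([C@@H:3](CN(CC=C)C(=S)NN=C(c1ccccc1)c1ccccc1)[CH3:2])(<-[C-:4]#[O+])<-[C-]#[O+]`

What happens here is a hydride shift from cobalt to the end carbon of a bound alkene. The ligands on Co5 at the start include trimethylphosphine and two carbon monoxide ligands. Besides those, Co5 carries H5 and holds C3 and C2 side-on. C2-H5 forms, and Co5-H5 and Co5-C2 pass into an agostic contact. As drawn, the final form has C3 joined to Co5 by a single bond, with C2 ending up as a methyl group.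

That drawing leaves a few things open. Has the metal really let go of the new methyl group? The drawing leaves it out, but at the end H5 and C2 are still held by Co5, an agostic contact. How does the alkene sit against the hydrogen it is about to receive? The alkene starts lined up with the bond from Co5 to H5. And where does the phosphine stand through all this? At the start P1 stands opposite H5 on Co5, and at the end it still stands opposite H5.

Behind both geometries and energies stands a neural network potential named OrbMol v2; OrbMol v2 was fitted to ωB97M-V/def2-TZVPD, and a small network taught at this level on similar steps corrected both geometries and energies. Follow the moving hydrogen first. At the top of the barrier Co5-H5 reads 1.49 Å; it is 1.47 Å in the starting form and 1.62 Å in the final form. C2-H5 moves from 1.63 Å at the top of the barrier to 1.22 Å in the final form. Now the carbon frame and its hold on the metal. In the starting form Co5-C2 is 2.17 Å, at the top of the barrier 2.11 Å, in the final form 2.12 Å. C3-C2 runs from 1.36 Å in the starting form to 1.40 Å at the top of the barrier and to 1.47 Å in the final form. At the top of the barrier Co5-C3 is 2.09 Å, in the final form 1.99 Å, and the angle C3-Co5-H5 is 89° at the top of the barrier. The spectator ligands come last. In the starting form Co5-P1 is 2.19 Å, at the top of the barrier 2.17 Å, in the final form 2.14 Å. Co5-C4 runs from 1.76 Å through 1.78 Å at the top of the barrier to 1.81 Å.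

Which spin state are we on? The complex was computed as a singlet throughout. Barriers are counted from the starting form, as gas-phase electronic energy. Going forward, the step faces a 2.0 kcal/mol barrier. The barrier rests on a single starting conformer. Counted from the start, the final form is 1.9 kcal/mol lower. One barrier of the step, forward or back, is near the error of the method. Electronic energies contain no zero-point energy, and a hydrogen moves in this step.

What about other arrangements on the metal, or other parts of the molecule? Forms with the ligands rearranged were not computed. No other reactive group of the molecule was tested. Which carbon ends on cobalt was set by the drawing and not found by the calculation.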